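Student: How would I judge, from the drawing alone, how high the barrier is for closing `C/[N:5]=[N:4]/[N:1]=[C:9](\C)O` to `CN1N=NC1(C)O`, and what the transition state looks like?

Tutor: Let me start with somebody who tried just that, seeing only the structures. The forecaster pictured the open chain as a conjugated run of four atoms, N5, N4, N1 and C9, whose two ends turn toward each other to make one new sigma bond. The forecaster reasoned that such a closure gives up the conjugation of the chain and packs three neighbouring nitrogen atoms into a small ring, so the product should lie above the reactant in energy. The forecaster inferred that the transition state would then come late on the path, with the ring almost made. For the barrier, the forecaster argued that the hydroxyl group on C9 should make that carbon a poorer partner for N5, while the methyl group on N5 should make this nitrogen a better donor. The forecaster thought that the lone pairs on N1 and N4 could ease the closure further, and it reasoned that the cost of building the ring would still weigh on the barrier. For the new bond, the forecaster assumed that the short chain would keep the two ends near each other already, and it expected the late character to shorten the distance somewhat further.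

Now read the structures yourself. In `C/[N:5]=[N:4]/[N:1]=[C:9](\C)O` the atoms N5 and C9 are the ends of the chain and are not bonded. In `C[N:5]1[N:4]=[N:1][C:9]1(C)O` they are bonded, so a ring of four atoms closes, and C9 keeps its methyl and hydroxyl groups while N5 keeps its methyl group. C9-N5 forms. C9-N1 drops to a single bond, N4-N1 rises to a double bond, and N4-N5 drops to a single bond.

The question that comes up next is how close the two ends are at the saddle point. The optimised structure has a C9-N5 distance of 1.96 Å at the transition state, and at the end of the path stands a C9-N5 distance of 1.50 Å at the product end of the path. On that distance, the blind forecast of 2.02 Å for C9-N5 at the transition state came out 0.06 Å too long, which counts as a hit.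

Then comes the state of the four bonds at that point, and a word on the measures is needed: the bond orders are of Wiberg's kind, in the IAO basis and the charges are IAO charges, at B3LYP-D3(BJ)/def2-SVP. The new bond appears as C9-N5 with a bond order of 0.45 at the transition state, and beside it stands C9-N1 with a bond order of 1.16. The two nitrogen-nitrogen bonds appear as N4-N1 with a bond order of 1.47 and N4-N5 with a bond order of 1.46. Counted as progress, C9-N5 has made 48% of its change in bond order. Along the path the bonds change in one stage. As to where on the path the saddle point lies, the blind forecast that the transition state would be late does not hold: this is a central transition state.

That leaves the energies, and a convention goes with them: unless something else is named, an energy here is an electronic energy at M06-2X/def2-TZVP on geometries from B3LYP-D3(BJ)/def2-SVP in the gas phase, and a barrier is counted from the minimum at the reactant end of the path. For the two ends of the path the calculation finds a reaction energy in electronic energy between the minima at the two ends of the path at M06-2X/def2-TZVP//B3LYP-D3(BJ)/def2-SVP in the gas phase that comes to 13.5 kcal/mol. The climb to the saddle point comes out as a barrier in electronic energy above the minimum at the reactant end of the path at M06-2X/def2-TZVP//B3LYP-D3(BJ)/def2-SVP in the gas phase that comes to 30.1 kcal/mol. The blind forecast of 34.0 kcal/mol for the barrier in electronic energy above the minimum at the reactant end of the path at M06-2X/def2-TZVP//B3LYP-D3(BJ)/def2-SVP in the gas phase came out 3.9 kcal/mol too high.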